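`CC(=O)c1ccc([S@@:8](=O)[O:6][CH2:2][CH:7]=[CH2:9])cc1`

In the reactant, sulfur S8 carries three groups as drawn: an aryl ring with an acetyl group para to the sulfur, an unlabelled oxygen joined by a double bond, and O6, joined by a single bond. S8 is drawn with a defined configuration. O6 links S8 to an allyl chain, whose methylene carbon C2 bears two hydrogens and is bonded to O6 and to the methine carbon C7. C7 bears one hydrogen and shares a double bond with the methylene end C9, which bears two hydrogens. C9 stands two bonds from C2 along this chain. The step as drawn is `CC(=O)c1ccc([S@@:8](=O)[O:6][CH2:2][CH:7]=[CH2:9])cc1>>CC(=O)c1ccc([S:8](=O)([CH2:9][CH:7]=[CH2:2])=[O:6])cc1`. The step drawn here, read from left to right, is a [2,3] rearrangement of an allyl sulfinate to an allyl sulfone. The new bond C9-S8 forms and C2-O6 breaks. In the same step, C9-C7 drops to a single bond, C7-C2 rises to a double bond, and O6-S8 rises to a double bond. At the saddle point the reacting atoms S8, O6, C2, C7 and C9 form a ring of five atoms. In the product, S8 bears two doubly bonded oxygens and has no drawn configuration; its new neighbour C9 is a methylene carbon, and C2 is now the methylene end of the double bond. On geometries from B3LYP-D3(BJ)/def2-SVP throughout: electronic energies in the gas phase, with barriers from the reactant at its lowest located minimum. 35.5 kcal/mol at B3LYP/def2-SVP, 33.3 kcal/mol at B3LYP-D3(BJ)/def2-SVP: this step's barrier moves by -2.2 kcal/mol between the two. In its class 98 steps are computed alike, median move -1.2 kcal/mol; eight of ten are found in the span from -2.2 kcal/mol to +0.3 kcal/mol: this step lies at the lower edge of that span. The class's median move, -1.2 kcal/mol, is smaller than the allowance, so it is the allowance that counts; on a next step computed alike the B3LYP/def2-SVP barrier and the class's median together estimate the barrier that B3LYP-D3(BJ)/def2-SVP would give, allowance 1.5 kcal/mol: of the steps counted, eight of ten or more bear that out. Left as it stands, this step's 35.5 kcal/mol at B3LYP/def2-SVP lies 2.2 kcal/mol from its barrier at B3LYP-D3(BJ)/def2-SVP; once the median is added the distance is 1.0 kcal/mol (the sum: 34.3 kcal/mol): within the allowance. This step is itself among the 98 steps counted.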